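The forecaster had the structures and the bonds that change in front of it: `Fc1ccc([N:9]=[N+:2]=[N-:6])cc1.COC[C:1]#[CH:7]>>COC[c:1]1[n:6][n:2][n:9](-c2ccc(F)cc2)[cH:7]1`. It saw no number of the calculation: no barrier, no length, no bond order.

What does the drawing say? N9 carries the fluorophenyl ring, N6 is the far end of the azide chain, and N2 stands between them. C1 carries the methoxymethyl group, and C7 is the terminal alkyne carbon with its hydrogen. N9-C7 forms and N6-C1 forms. The product holds a ring of five atoms.

As drawn, from left to right, this step is a 1,3-dipolar cycloaddition of an azide to an alkyne.

Partner A is `[N-:6]=[N+:2]=[N:9]c1ccc(F)cc1`, which bears N2, N6 and N9, and partner B is `[CH:7]#[C:1]COC`, which bears C1 and C7.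

How high should the barrier be? The forecaster reasoned that no catalyst or charged intermediate would help this step. It reasoned that the empty orbital of the alkyne would lie high and that the azide would have to bend from its linear arrangement. The forecaster judged the methoxymethyl group and the para-fluorophenyl group to be weak perturbers. It concluded that the barrier would be the ordinary one of a plain aryl azide with a plain terminal alkyne.

How long should the forming bonds be at the saddle point? The forecaster mistook N6 for the more nucleophilic end, which in an azide is the substituted nitrogen, here N9, and reasoned that C1 would be the more electron-poor alkyne carbon. It expected N6-C1 to be slightly shorter than N9-C7, with the aryl group on N9 as a load on that bond.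

Where should the transition state lie? The forecaster expected it to be central, midway between the two ends of the path.

With the forecast laid out, the calculation comes in. The level is ωB97M-V/def2-TZVP//B3LYP-D3(BJ)/def2-SVP in the gas phase, the energies are given in electronic energy and a barrier is counted from the complex of the two partners, unless something else is named.

What kind of path is this? The path has a single stage, and its saddle point has a single imaginary frequency of 379i cm-1. N9-C7 makes up 34% of the stretching of the two forming bonds in the imaginary mode, and N6-C1 makes up 66% of the stretching of the two forming bonds in the imaginary mode.

How high is that saddle point? One set of structures, the saddle point and the minima on both sides as optimised at B3LYP-D3(BJ)/def2-SVP, gives a barrier in electronic energy above the complex of the two partners in the gas phase of 18.7 kcal/mol at B3LYP-D3(BJ)/def2-SVP, 20.7 kcal/mol at B3LYP-D3(BJ)/def2-TZVP, 25.2 kcal/mol at M06-2X/def2-TZVP, 24.6 kcal/mol at ωB97X-D/def2-TZVP and 23.0 kcal/mol at ωB97M-V/def2-TZVP. The blind forecast of 26.0 kcal/mol for the barrier in electronic energy above the complex of the two partners at ωB97M-V/def2-TZVP//B3LYP-D3(BJ)/def2-SVP in the gas phase came out 3.0 kcal/mol too high.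

What does the whole step deliver? The two ends of the path are joined by a reaction energy of -69.0 kcal/mol at ωB97M-V/def2-TZVP//B3LYP-D3(BJ)/def2-SVP in the gas phase, in electronic energy, between the minima at the two ends of the path.

What does it cost to bring each partner into its saddle-point shape? The electronic distortion energy of partner A at B3LYP-D3(BJ)/def2-SVP in the gas phase, 18.7 kcal/mol, is larger than that of partner B, 6.8 kcal/mol. Set against that stands an electronic interaction energy of -12.7 kcal/mol between the two distorted partners at the transition state at B3LYP-D3(BJ)/def2-SVP in the gas phase.

Which pair of frontier orbitals lies closer? The gap from the HOMO of partner B to the LUMO of partner A at B3LYP-D3(BJ)/def2-SVP, 6.2 eV, is smaller than the gap from the HOMO of partner A to the LUMO of partner B at B3LYP-D3(BJ)/def2-SVP, 6.9 eV.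

How much charge crosses between the partners? By bond order is meant the Wiberg bond order in the IAO basis, by charge the IAO charge, at B3LYP-D3(BJ)/def2-SVP. Partner B has given up 0.03 e of charge at the transition state, and partner A has taken up 0.03 e of charge at the transition state.

What do the forming bonds measure at the saddle point? The optimised structure has an N9-C7 distance of 2.21 Å at the transition state. The forecast of 2.30 Å for N9-C7 came out 0.09 Å too long, which counts as a hit. The other forming bond comes out with an N6-C1 distance of 2.16 Å. The forecast of 2.22 Å for N6-C1 came out 0.06 Å too long, which counts as a hit. Side by side, N9-C7 at the transition state, 2.21 Å, is longer than N6-C1, 2.16 Å. The finished ring has an N9-C7 distance of 1.36 Å at the product end of the path and an N6-C1 distance of 1.36 Å.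

How far have the bonds travelled at the saddle point? The two new bonds stand at a bond order of 0.27 for N9-C7 at the transition state and a bond order of 0.30 for N6-C1. Inside the partners the calculation has a bond order of 2.11 for N2-N6 and a bond order of 2.53 for C7-C1. At the transition state, N6-C1 and N9-C7 are about equally far along, with a synchronicity of 0.97 at the transition state. N9-C7 has covered 21% of the way to its product bond order at the transition state, and N6-C1 has covered 23% of the way to its product bond order. The two forming bonds have made 22% of their change in bond order on average. The blind forecast that the transition state would be central does not hold: this is an early transition state.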